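`CCC=[C:7]=[O:4].CO[C:3](C)=[C:1]=O`

Which bonds between C1, C3, O4 and C7 have to be made and broken in `CCC=[C:7]=[O:4].CO[C:3](C)=[C:1]=O>>CC/C=[C:7]1/[O:4][C:1](=O)[C@:3]1(C)OC`?

As drawn, from left to right, this step is a [2+2] cycloaddition of two ketenes to a 4-alkylidene beta-lactone (the diketene type).

What are the two molecules on the left? One is ethylketene. Its central carbon C7 is doubly bonded to O4 and to a carbon that bears an ethyl group and a hydrogen. The other is methoxy(methyl)ketene. Its central carbon C1 is doubly bonded to its own oxygen and to C3, and C3 carries a methyl group and a methoxy group.

Which bonds are new on the right? C3-C7 forms, joining the substituted end of one ketene to the central carbon of the other. C1-O4 forms, joining the central carbon of the methoxy(methyl)ketene to the oxygen of the ethylketene.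

Which bonds are gone? No pair of atoms comes apart: C3-C1 drops to a single bond, and C7-O4 drops to a single bond.

What stands on the right? The product is one molecule with a four-membered ring of three carbons and one oxygen. In it, C7 has an exocyclic double bond to the carbon bearing the ethyl group, C1 is a carbonyl carbon, and C3 bears four different groups: methyl, methoxy, C1 and C7.

By reaction energy is meant the difference between the separate, relaxed molecules of the two sides; the energies are electronic, in the gas phase; both levels are run on one set of geometries, from B3LYP-D3(BJ)/def2-SVP.

From B3LYP-D3(BJ)/def2-SVP to B3LYP-D3(BJ)/def2-TZVP this step's reaction energy goes from -41.0 kcal/mol to -34.5 kcal/mol; that is a shift of +6.5 kcal/mol.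

In this class, with 134 steps counted, the shift has a median of +6.4 kcal/mol, eight of ten from +5.9 kcal/mol to +7.2 kcal/mol; this step is among those counted and lies inside that span.

For a further step of this class, its reaction energy at B3LYP-D3(BJ)/def2-SVP plus 6.4 kcal/mol stands for the one at B3LYP-D3(BJ)/def2-TZVP, give or take 0.8 kcal/mol (how far that span reaches from its median); the margin is on the shift between the two levels alone, not on how accurate either level is.

This step by the rule: -41.0 kcal/mol plus 6.4 kcal/mol comes to -34.6 kcal/mol; the calculation at B3LYP-D3(BJ)/def2-TZVP has -34.5 kcal/mol, 0.1 kcal/mol away, inside the margin. On the same geometries the more reliable ωB97M-V/def2-TZVP gives this step a reaction energy of -42.3 kcal/mol.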